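An oxazole ring and a methyl group sit on the two alkene carbons of a cyclic sulfone, and two methylene groups link those carbons to the sulfur: `C[C:8]1=[C:5](c2ncco2)[CH2:3][S:2](=O)(=O)[CH2:7]1>>C[C:8]([C:5](c1ncco1)=[CH2:3])=[CH2:7].O=[S:2]=O`.

The step drawn here, read from left to right, is a cheletropic loss of sulfur dioxide from a 3-sulfolene to a diene.

How is the ring of the reactant built? In `C[C:8]1=[C:5](c2ncco2)[CH2:3][S:2](=O)(=O)[CH2:7]1` the ring is five-membered. Going round it, the atoms are S2, C3, C5, C8 and C7, and C7 is bonded back to S2.

What does each ring atom carry beyond its ring neighbours? S2 carries two oxo oxygens. C3 and C7 are methylene carbons, each with two hydrogens. C5 and C8 are joined by the ring's double bond and hold no hydrogen. C5 bears the oxazole ring, attached through the carbon that lies between the nitrogen and the oxygen of that ring. C8 bears the methyl group.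

Where does each substituent stand relative to the sulfur? The oxazole-bearing C5 is bonded to C3, and the methyl-bearing C8 is bonded to C7. Each substituent therefore stands two bonds from S2.

Which bonds change? Two bonds break, C3-S2 and C7-S2, and both are bonds to the sulfur. C3-C5 rises to a double bond, C8-C7 rises to a double bond, and C5-C8 drops to a single bond.

What is new in the products? The diene `C[C:8]([C:5](c1ncco1)=[CH2:3])=[CH2:7]` ends in two methylene groups, C3 on C5 and C7 on C8. S2 departs with its two oxygens as `O=S=O`.

Electronic energies in the gas phase, barriers from the reactant at its lowest located minimum; both levels on geometries from B3LYP-D3(BJ)/def2-SVP.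

This step's barrier is 34.5 kcal/mol at M06-2X/def2-TZVP and 36.9 kcal/mol at ωB97M-V/def2-TZVP: it moves by +2.4 kcal/mol. Its class, 477 steps computed alike, has a median of +2.1 kcal/mol for that change, with eight of ten from +1.7 kcal/mol to +2.7 kcal/mol: this step lies inside that span. The barrier at M06-2X/def2-TZVP with the class's median added came within 0.6 kcal/mol of the barrier at ωB97M-V/def2-TZVP in eight of ten or more of these steps: allow for as much on a next step of the class. Held against this step: the sum, 36.6 kcal/mol, lies 0.3 kcal/mol from the barrier at ωB97M-V/def2-TZVP, 36.9 kcal/mol: inside the allowance.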